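A: Start with what sits on the reacting atoms in `c1ccccc1[C@H]1OC[C@H]([C@@H](O)c2ccccc2)C[C@@H]1C[CH:7]=[CH2:8].[N+:4]([O-:9])#[C:6]c1ccc(F)cc1>>c1cccc(c1)[C@@H]1[C@@H](C[C@H:7]2[CH2:8][C:6](=[N:4][O:9]2)c2ccc(cc2)F)C[C@@H]([C@H](c2ccccc2)O)CO1`. C8 is a bare terminal methylene end, and C7 bears one hydrogen and a methylene link to the ring of the substrate. In the fluorophenyl nitrile oxide, C6 carries a phenyl ring with fluorine para to it, and N4 stands between C6 and O9.

B: What is that ring in the substrate?

A: It has six members, one of them oxygen. It carries a phenyl group beside that oxygen and, further round, a carbon bearing a hydroxyl and a phenyl group.

B: And the reaction itself?

A: As drawn, the step is a cycloaddition of a nitrile oxide to a terminal alkene.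

B: Which bonds are new?

A: C8-C6 forms and C7-O9 forms. The product carries a new five-membered ring.

B: What would one expect from these structures?

A: The forecaster was shown the structures, the bonds that change, the method and what was asked, but no number. It reasoned that both new bonds would form in one step at unequal rates. The forecaster reasoned that the alkyl chain on C7 would place more positive character at that end. It concluded that C8-C6 would be further advanced than C7-O9 at the transition state. The forecaster thought the ring of the substrate should act only as a remote substituent.

B: And the height of the barrier?

A: The forecaster argued that the alkene was neither strongly electron-rich nor electron-poor, so it expected no strong orbital help. It assumed that stacking with the phenyl rings would hold the partners together in the gas phase. It reasoned that part of that attraction would be lost at the transition state, which would raise the apparent barrier.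

B: How long are C8-C6 and C7-O9 in the transition state?

A: The optimised structure has 2.19 Å for C8-C6 and 2.30 Å for C7-O9 in the transition state. The guess of 2.25 Å for C8-C6 is 0.06 Å longer than the calculated value. The guess of 2.45 Å for C7-O9 is 0.15 Å longer than the calculated value. For comparison, the computation yields C8-C6 of length 1.50 Å at the product end of the path and C7-O9 at 1.45 Å at the path's end.

B: And the bonding at the saddle point?

A: Wiberg bond orders and charges are those of GFN2-xTB. The two new bonds show a C8-C6 bond order of 0.26 at the transition state and a C7-O9 bond order of 0.18. Among the old bonds of the partners, the calculation returns a C8-C7 bond order of 1.69, a C6-N4 bond order of 2.05 and an N4-O9 bond order of 1.39.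

B: How high is the step?

A: Behind both geometries and energies stands a neural network potential named OrbMol v2. The potential was built to copy ωB97M-V/def2-TZVPD. Energies and geometries both carry a correction from a small network taught on like steps at the potential's target DFT level. Gas-phase electronic energy is meant, measured from the complex of the two partners. The step comes out with a 22.1 kcal/mol barrier. The blind guess of 15.0 kcal/mol for the barrier lies 7.1 kcal/mol under the calculated value. The barrier counts from one conformer and arrangement of the partners, and a lower one may exist.

B: And the product side?

A: Its energy balance is a -41.3 kcal/mol reaction energy, from the first minimum to the last.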